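Reactant: `C[C@:5]12[C@@H](C(F)(F)F)[C@H]([N+](=O)[O-])[C@H:1]([CH:2]=[N:6]1)[N:4]=[N:8]2`. C5 carries a methyl group and C1 carries a hydrogen. These two carbons are the bridgeheads, and three bridges of two atoms each run between them. One bridge is the pair N4 and N8, joined by a double bond, with N8 on C5 and N4 on C1. The second is C2 and N6, also joined by a double bond, with C2 on C1 and N6 on C5. The third is a pair of carbons bonded to each other: the one next to C5 bears the trifluoromethyl group, and the one next to C1 bears the nitro group, with its formal plus charge on nitrogen and formal minus charge on one oxygen.

The whole reaction as drawn is `C[C@:5]12[C@@H](C(F)(F)F)[C@H]([N+](=O)[O-])[C@H:1]([CH:2]=[N:6]1)[N:4]=[N:8]2>>C[C:5]1=[N:6][CH:2]=[CH:1][C@@H]([N+](=O)[O-])[C@@H]1C(F)(F)F.[N:4]#[N:8]`. The products are `CC1=NC=C[C@@H]([N+](=O)[O-])[C@@H]1C(F)(F)F`, a ring of six atoms, five carbons and one nitrogen, and `N#N`. The nitrogen pair leaves as a molecule of its own, and the other two bridges stay behind to make up the ring.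

Two bonds break: C5-N8 and N4-C1. C5-N6 rises to a double bond. C1-C2 rises to a double bond. C2-N6 drops to a single bond. N8-N4, double in the reactant, ends as the triple bond of the departing nitrogen molecule. The methyl group stays on C5, and both substituted carbons keep their groups in the product as drawn.

The drawing says nothing on the timing of these changes. What do I want to pin down? How high is the barrier, where along the path does the transition state lie, does the path run in one go or stop at an intermediate, and do C5-N8 and N4-C1 change together or one after the other?

What follows is electronic energy at B3LYP-D3(BJ)/def2-SVP in the gas phase wherever nothing else is named, with each barrier counted from the minimum at the reactant end of the path. The bond orders are of Wiberg's kind, in the IAO basis and the charges are IAO charges.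

Overall shape comes straight away: the path has a single stage. Now walk it from the reactant end. The thing to keep an eye on is the pair of bonds holding N4 and N8 to the bridgeheads, each with its length and bond order. In the calculation, 24% into the stretch of the path in which the bonds change, the electronic energy at B3LYP-D3(BJ)/def2-SVP in the gas phase stands at 5.5 kcal/mol above the minimum at the reactant end of the path; C5-N8 is 1.78 Å long (bond order 0.60), N4-C1 is 1.83 Å long (0.58).

Where does the transition state sit in this stretch? Computed, the transition state lies at 24% of the stretch of the path in which the bonds change, and judged by how far the bond changes have come, the transition state is early. How high is it? The climb comes out as a barrier of 5.5 kcal/mol in electronic energy above the minimum at the reactant end of the path at B3LYP-D3(BJ)/def2-SVP in the gas phase. The second number to note right beside it is a barrier of 8.9 kcal/mol in electronic energy above the minimum at the reactant end of the path at ωB97M-V/def2-TZVP//B3LYP-D3(BJ)/def2-SVP in the gas phase.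

Back to the two breaking bonds: how do they stand against each other at the top? The calculation has it that at the transition state, N4-C1 and C5-N8 are about equally far along. Taking each bond on its own, C5-N8 reaches half of its change at 34% of the stretch of the path in which the bonds change, and N4-C1 reaches half of its change at 32% of that stretch.

The remaining place to look is the product end of the stretch, with the same two distances and the energy, and with the ring of six atoms and the nitrogen molecule as the structures to compare against. 97% into the stretch of the path in which the bonds change, the electronic energy at B3LYP-D3(BJ)/def2-SVP in the gas phase stands at 24.0 kcal/mol below the minimum at the reactant end of the path; C5-N8 is 2.48 Å long (bond order 0.05), N4-C1 is 2.53 Å long (0.05).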